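Here is today's reaction, in its methylthio member: `CS/[CH:4]=[CH:5]/[CH:3]=[CH2:1].C/[CH:6]=[CH:9]/C=O>>CS[C@H:4]1[CH:5]=[CH:3][CH2:1][C@@H:9](C=O)[C@@H:6]1C`. Which bonds have to be made? Two of them, C1-C9 and C4-C6. Which have to be broken? Read the drawing and you find none lost outright; you find double bonds moving instead. C1-C3 drops to a single bond, C5-C4 drops to a single bond, and C9-C6 drops to a single bond, while C3-C5 rises to a double bond. Now walk around the reacting atoms: C1, C3, C5, C4, C6 and C9 form a ring of six atoms at the transition state.

Who brings what? The diene `[CH2:1]=[CH:3]/[CH:5]=[CH:4]/SC` supplies C1, C3, C5 and C4. The second partner, `C/[CH:6]=[CH:9]/C=O`, supplies C6, which bears a methyl group, and C9, which bears the formyl group. Look at the product, `CS[C@H:4]1[CH:5]=[CH:3][CH2:1][C@@H:9](C=O)[C@@H:6]1C`, and check the neighbours for yourself: the methylthio group sits on C4, the methyl group on the next ring carbon, C6, and the formyl group on C9, next to C6. C1 has become a methylene carbon, and the one remaining ring double bond joins C3 and C5.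

What changes from member to member? One thing: the group on C4. The second partner stays the same throughout. Besides the methylthio diene you have the trifluoromethyl diene `[CH2:1]=[CH:3]/[CH:5]=[CH:4]/C(F)(F)F`, the nitro diene `[CH2:1]=[CH:3]/[CH:5]=[CH:4]/[N+](=O)[O-]` and the bromo diene `[CH2:1]=[CH:3]/[CH:5]=[CH:4]/Br`. Where does that place the change? Directly on a reacting atom. C4 is an end of the diene, and the new bond to C6 forms there. The opposite end, C1, carries two hydrogens in every member.

How can you sort the four by eye? Start with the atom bound to C4: sulfur, carbon, nitrogen or bromine, a different element each time. Then look beyond that atom. The methylthio group has one carbon behind its sulfur, the trifluoromethyl group has three fluorines on its carbon, and the nitro group has two oxygens on its nitrogen. The bromo member stands apart as a single atom. The nitro member stands apart in another way, as the one drawn with formal charges, plus on nitrogen and minus on one oxygen.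

That leaves two open questions. How high is the barrier in each member? And which other quantity changes from member to member along with it?

We need a convention before any energy: unless something else is named, barriers are counted from the separated molecules and given in electronic energy, in the gas phase, at ωB97M-V/def2-TZVP//B3LYP-D3(BJ)/def2-SVP. The members are compared by their endo transition states, and the exo ones are left out. Put the four dienes side by side and the calculation arranges them, in rising order of the barrier in electronic energy above the separated molecules at ωB97M-V/def2-TZVP//B3LYP-D3(BJ)/def2-SVP in the gas phase: the methylthio member, 18.6 kcal/mol, and the nitro member, 18.6 kcal/mol, and the bromo member, 19.4 kcal/mol, about the same; the trifluoromethyl member, 20.8 kcal/mol. Across the series you are looking at a range of 2.2 kcal/mol between the lowest and the highest value of the barrier in electronic energy above the separated molecules at ωB97M-V/def2-TZVP//B3LYP-D3(BJ)/def2-SVP in the gas phase in the series.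

What about the overall reaction? For the methylthio diene the calculation has a reaction energy of -40.8 kcal/mol in electronic energy between the separate, relaxed molecules of the two sides at ωB97M-V/def2-TZVP//B3LYP-D3(BJ)/def2-SVP in the gas phase for the methylthio member. The trifluoromethyl diene comes in with a reaction energy of -41.8 kcal/mol in electronic energy between the separate, relaxed molecules of the two sides at ωB97M-V/def2-TZVP//B3LYP-D3(BJ)/def2-SVP in the gas phase for the trifluoromethyl member. Next to these stands a reaction energy of -42.5 kcal/mol in electronic energy between the separate, relaxed molecules of the two sides at ωB97M-V/def2-TZVP//B3LYP-D3(BJ)/def2-SVP in the gas phase for the nitro member. The last of the four is a reaction energy of -44.0 kcal/mol in electronic energy between the separate, relaxed molecules of the two sides at ωB97M-V/def2-TZVP//B3LYP-D3(BJ)/def2-SVP in the gas phase for the bromo member.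

Now step inside the transition state. One more convention is needed here: charges are IAO charges and bond orders are Wiberg bond orders in the IAO basis, at B3LYP-D3(BJ)/def2-SVP. Where on the path does that saddle point lie? In the calculation, the transition state is early in all four members. How far has each new bond come? Begin with the methylthio diene: C1-C9 has made 33% of its change in bond order at the transition state of the methylthio member, and C4-C6 has made 43% of its change in bond order. Turn to the trifluoromethyl diene: C1-C9 has made 29% of its change in bond order at the transition state of the trifluoromethyl member, and C4-C6 has made 42% of its change in bond order. On the nitro diene, C1-C9 has made 32% of its change in bond order at the transition state of the nitro member, and C4-C6 has made 40% of its change in bond order. And on the bromo diene, C1-C9 has made 29% of its change in bond order at the transition state of the bromo member, and C4-C6 has made 42% of its change in bond order.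

One quantity remains, the charge, and you can take it at both ends of the diene. What does C1, the end with two hydrogens, carry? You read -0.25 e on C1 at the transition state of the methylthio member and -0.24 e on C1 at the transition state of the trifluoromethyl member. The other two members show -0.23 e on C1 at the transition state of the nitro member and -0.25 e on C1 at the transition state of the bromo member. And C4, the atom that bears the varied group? The calculation arranges the four, in rising order of the charge on C4 at the transition state: the methylthio member, -0.23 e; the trifluoromethyl member, -0.19 e, and the bromo member, -0.18 e, about the same; the nitro member, -0.09 e.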